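`COC(=O)[c:8]1o[cH:1][cH:6][cH:9]1.FC(F)[CH:7]=[O:4]`

The ester group sits on C8 of the five-membered ring, next to the ring oxygen. C1, on the other side of that oxygen, bears a hydrogen. In the partner, the aldehyde carbon C7 bears the difluoromethyl group and is double-bonded to O4. The reaction as drawn is `COC(=O)[c:8]1o[cH:1][cH:6][cH:9]1.FC(F)[CH:7]=[O:4]>>COC(=O)[C@@:8]12O[C@@H:1]([CH:6]=[CH:9]1)[O:4][C@H:7]2C(F)F`.

As drawn, from left to right, this step is a hetero-Diels-Alder reaction of a diene with a heterodienophile.

Which bonds change? Two bonds form, C8-C7 and C1-O4. C7-O4 drops to a single bond, C8-C9 and C6-C1 drop to single bonds, and C9-C6 rises to a double bond. In the product, C8 and C1 are joined through the ring oxygen, through C9 and C6, and through C7 and O4. The reacting atoms form a ring of six atoms at the transition state, and its shape is endo, with the difluoromethyl group as the reference.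

What should this cost, and what should it return? The forecaster reasoned that the ring would give up its aromatic stabilisation on the way to the product. The carbonyl group was expected to be a poor dienophile with a strong and polarised pi bond. The forecaster argued that the ester group on C8 would weaken the ring's attack on C7. The two fluorine atoms should help by making C7 more electrophilic. The forecaster reasoned that trading a carbonyl pi bond and an aromatic ring for two new sigma bonds would gain little. The product was expected to lie slightly below the separated molecules.

How high is the barrier? Unless something else is named, an energy here is an electronic energy at ωB97M-V/def2-TZVP on geometries from B3LYP-D3(BJ)/def2-SVP in the gas phase and a barrier is counted from the separated molecules. The calculation gives a barrier of 19.1 kcal/mol at ωB97M-V/def2-TZVP//B3LYP-D3(BJ)/def2-SVP in the gas phase, in electronic energy, above the separated molecules. The blind forecast of 28.0 kcal/mol for the barrier in electronic energy above the separated molecules at ωB97M-V/def2-TZVP//B3LYP-D3(BJ)/def2-SVP in the gas phase turned out 8.9 kcal/mol too high.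

From where else can the climb be counted? The two partners also form a complex at the reactant end of the path, and that second starting point gives a barrier of 24.1 kcal/mol at ωB97M-V/def2-TZVP//B3LYP-D3(BJ)/def2-SVP in the gas phase, in electronic energy, above the complex of the two partners. On the geometry's own level, the two zeros compare like this: counted from the complex of the two partners the barrier in electronic energy at B3LYP-D3(BJ)/def2-SVP in the gas phase is 8.4 kcal/mol higher than counted from the separated molecules. One caution: in a basis of this size each partner borrows the other's basis functions once the two are close, which lowers the complex and the transition state by a few kcal/mol against the separated molecules (basis-set superposition).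

What does the choice of level do on fixed structures? Level after level on the same structures (the saddle point and the minima on both sides, from B3LYP-D3(BJ)/def2-SVP), the barrier in electronic energy above the separated molecules in the gas phase reads 17.0 kcal/mol at B3LYP-D3(BJ)/def2-SVP, 18.3 kcal/mol at M06-2X/6-311+G(d,p), 20.3 kcal/mol at M06-2X/def2-TZVP, 18.2 kcal/mol at PBE0-D3(BJ)/def2-TZVP and 19.1 kcal/mol at ωB97M-V/def2-TZVP. Each shift can be read against the geometry's own level. To begin with, from B3LYP-D3(BJ)/def2-SVP to M06-2X/6-311+G(d,p)//B3LYP-D3(BJ)/def2-SVP the barrier, counted from the separated molecules, rises by 1.3 kcal/mol; both barriers are in electronic energy in the gas phase. Next, from B3LYP-D3(BJ)/def2-SVP to M06-2X/def2-TZVP//B3LYP-D3(BJ)/def2-SVP the barrier, counted from the separated molecules, rises by 3.3 kcal/mol; both barriers are in electronic energy in the gas phase. Finally, from B3LYP-D3(BJ)/def2-SVP to PBE0-D3(BJ)/def2-TZVP//B3LYP-D3(BJ)/def2-SVP the barrier, counted from the separated molecules, rises by 1.2 kcal/mol; both barriers are in electronic energy in the gas phase.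

Where does the step lead? The computed step has a -0.6 kcal/mol reaction energy at ωB97M-V/def2-TZVP//B3LYP-D3(BJ)/def2-SVP in the gas phase, in electronic energy, between the separate, relaxed molecules of the two sides. The computed path has a 6.1 kcal/mol reaction energy at ωB97M-V/def2-TZVP//B3LYP-D3(BJ)/def2-SVP in the gas phase, in electronic energy, between the minima at the two ends of the path. The same path shows a 13.0 kcal/mol reaction energy at B3LYP-D3(BJ)/def2-SVP in the gas phase, in electronic energy, between the minima at the two ends of the path. The blind forecast of -4.0 kcal/mol for the reaction energy in electronic energy between the separate, relaxed molecules of the two sides at ωB97M-V/def2-TZVP//B3LYP-D3(BJ)/def2-SVP in the gas phase turned out 3.4 kcal/mol too low.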